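What has to change in the bonds of `COC(=O)[C:2](/[CH:3]=[N:1]/C1CCCC1)=[N+:9]=[N-:7]>>COC(=O)[c:2]1[cH:3][n:1](C2CCCC2)[n:7][n:9]1`, and how high is the barrier to it?

One new bond has to be made, N1-N7, and no bond between two atoms has to be broken outright. The step drawn here, read from left to right, is a ring closure of an alpha-diazoimine to a 1,2,3-triazole. Both sides of the arrow hold the same atoms, so one molecule rearranges into another and no partner comes in.

Take the left side atom by atom. C2 is the carbon of the diazo group, and it carries the methyl ester group, C3 and the chain of two nitrogens. That chain runs from C2 to N9 and on to N7, the end atom. N9 is drawn with the formal positive charge and N7 with the formal negative charge. C3 bears one hydrogen and is the carbon of the imine. Its partner N1, the imine nitrogen, carries the cyclopentyl group. The open chain of reacting atoms therefore runs N1, C3, C2, N9, N7, with a nitrogen at each end.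

N1-N7 forms, and it joins those two ends. N1-C3 drops to a single bond. C3-C2 rises to a double bond, and C2-N9 drops to a single bond. N9-N7 links the same two nitrogens on both sides of the arrow, and the formal charges on N9 and N7 are absent on the right. None of the bonds that change lies in the ester group or in the cyclopentyl group.

New on the right is the five-membered ring of `COC(=O)[c:2]1[cH:3][n:1](C2CCCC2)[n:7][n:9]1`. C2 keeps the ester group, C3 its hydrogen and N1 the cyclopentyl group, while N7 and N9 bear ring bonds alone.

Both barriers are electronic energies in the gas phase, counted from the reactant at its lowest located minimum, on geometries from B3LYP-D3(BJ)/def2-SVP. 6.6 kcal/mol at B3LYP-D3(BJ)/def2-SVP, 9.0 kcal/mol at ωB97M-V/def2-TZVP: this step's barrier moves by +2.4 kcal/mol between the two. Among the 64 steps of its class computed alike the median move is +1.9 kcal/mol; between +0.4 kcal/mol and +2.6 kcal/mol lie eight of ten: this step lies inside that span. Add the class's median to a barrier at B3LYP-D3(BJ)/def2-SVP: in eight of ten or more of these steps the sum lay within 1.5 kcal/mol of the barrier at ωB97M-V/def2-TZVP; on a next step of the class allow for as much. Held against this step: the sum, 8.5 kcal/mol, lies 0.5 kcal/mol from the barrier at ωB97M-V/def2-TZVP, 9.0 kcal/mol: inside the allowance.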